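Start with what is on the page, as you would with any substrate drawing. The molecule `[NH2:6][C:9](=O)[NH:5][CH:7]=O` is a short chain with two carbonyl groups and one nitrogen between them. At one end C7 is a formyl carbon: it carries its oxygen, the hydrogen H7 and the link to N5. At the other end C9 carries its own oxygen and two nitrogens, the bridging N5 and the terminal N6, and H6 is one of the two hydrogens on N6. With labels on the atoms that matter, the step is written `O=[CH:7][NH:5][C:9](=O)[NH2:6]>>[H][H].O=[C:9]=[NH:6].O=[C:7]=[NH:5]`.

The bookkeeping comes straight from that line. H6-H7 forms, while C7-H7, N6-H6 and C9-N5 break. N5-C7 and N6-C9 each rise to a double bond. N5 keeps its one hydrogen and N6 keeps its other one, so one molecule gives three: a hydrogen molecule and two copies of `N=C=O`, each with a carbon flanked by oxygen and nitrogen. The atoms H7, C7, N5, C9, N6 and H6 make up a ring of six atoms at the transition state.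

What should a chemist make of that from the drawing alone? The forecaster reasoned that stretching a carbon-hydrogen and a nitrogen-hydrogen bond at once would be only partly repaid by the new bond. The forecaster thought the two carbonyl groups would help by feeding electron density into the forming cumulated systems, mistaking them for donors when they are π acceptors toward the nitrogens. It reasoned that three strong bonds would still be lost for one weak bond gained, a mistake since the hydrogen-hydrogen bond is itself strong, and it judged the height of the barrier from that balance. The forecaster judged C7-H7 the softer of the two bonds to hydrogen. It expected C7-H7 to lengthen first, with H7 reaching toward H6 before N6-H6 gave way. It expected that C9-N5 would trail and finish breaking once the hydrogen molecule had essentially formed. The path should then run in two stages, with hydrogen transfer through the saddle and carbon-nitrogen scission behind it. The forecaster argued that so much bond breaking should place the transition state late.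

Now for the calculation, and first the terms it is read in. Unless something else is named, an energy here is an electronic energy at B3LYP-D3(BJ)/def2-SVP in the gas phase, and a barrier is counted from the minimum at the reactant end of the path. The charges are IAO charges and the bond orders are of Wiberg's kind, in the IAO basis.

The first place to stop on the path is one where the new bond between the two hydrogens can be read beside the three bonds that break. 49% into the stretch of the path in which the bonds change, the electronic energy at B3LYP-D3(BJ)/def2-SVP in the gas phase stands at 75.6 kcal/mol above the minimum at the reactant end of the path; H6-H7 is 1.00 Å long (bond order 0.38), C7-H7 is 1.50 Å long (0.42), C9-N5 is 1.94 Å long (0.43), N6-H6 is 1.34 Å long (0.45).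

Where does the saddle point lie? The transition state comes at 57% of the stretch of the path in which the bonds change. On the position of that top, the blind forecast that the transition state would be late holds: judged by how far the bond changes have come, the transition state is late. C7-H7, C9-N5 and N6-H6 are about equally far along at the transition state.

How high is that top? The calculation finds a 78.8 kcal/mol barrier in electronic energy above the minimum at the reactant end of the path at B3LYP-D3(BJ)/def2-SVP in the gas phase. Beside it stands an 84.2 kcal/mol barrier in electronic energy above the minimum at the reactant end of the path at ωB97M-V/def2-TZVP//B3LYP-D3(BJ)/def2-SVP in the gas phase. The blind forecast of 70.0 kcal/mol for the barrier in electronic energy above the minimum at the reactant end of the path at B3LYP-D3(BJ)/def2-SVP in the gas phase lies 8.8 kcal/mol under the calculated value.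

Next comes the question every synthetic chemist asks of a step like this: do the bonds go one after the other? Take the two bonds to hydrogen: C7-H7 is half changed at 48% of the stretch of the path in which the bonds change, and N6-H6 is half changed at 49% of that stretch. On the other two bonds, C9-N5 is half changed at 41% of that stretch, and H6-H7 is half changed at 54% of that stretch. By this measure C9-N5 comes first, so the forecast that it would trail does not hold. Concerning the sequence, the blind forecast that C7-H7 would change before N6-H6 along the path does not hold: along the path C7-H7 and N6-H6 change together. The forecast that the path would run in two stages does not hold: along the path the bonds change in one stage.

Past the saddle point, look again at the same four bonds, with the two hydrogens and the two heavy-atom fragments in view. 95% into the stretch of the path in which the bonds change, the electronic energy at B3LYP-D3(BJ)/def2-SVP in the gas phase stands at 60.7 kcal/mol above the minimum at the reactant end of the path; H6-H7 is 0.77 Å long (bond order 0.92), C7-H7 is 2.30 Å long (0.02), C9-N5 is 2.18 Å long (0.11), N6-H6 is 1.94 Å long (0.05).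

At 95% of that stretch the path is not yet at its end: the energy there lies 21.1 kcal/mol above the minimum at the product end of the path. The step as a whole carries a reaction energy in electronic energy between the minima at the two ends of the path at B3LYP-D3(BJ)/def2-SVP in the gas phase that comes to 39.6 kcal/mol.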